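`c1cc(OCC(=O)N)ccc1/C=N/N[C:2](=[O:8])[C:4](=[O:5])[NH:1][c:3]1c([O:7]C)ccc(C)c1`
`c1c(-c2nc(ncc2)Nc2ccc3c(c2)cc([C:10](=[O:13])[NH:9][c:11]2c(N)ccc(Cl)c2)[nH]3)cncc1`

The part that moves is the bond C4-N1 of `c1cc(OCC(=O)N)ccc1/C=N/N[C:2](=[O:8])[C:4](=[O:5])[NH:1][c:3]1c([O:7]C)ccc(C)c1`, compound P, and the bond C10-N9 of `c1c(-c2nc(ncc2)Nc2ccc3c(c2)cc([C:10](=[O:13])[NH:9][c:11]2c(N)ccc(Cl)c2)[nH]3)cncc1`, compound Q, and your question, what each turn costs, starts at those bonds. In each the step is a rotation about the bond from carbon to nitrogen in an N-aryl amide. Begin with what the drawings share: each nitrogen, N1 and N9, holds a hydrogen, a carbonyl carbon and a carbon of a benzene ring, and each carbonyl carbon holds its oxygen, O5 or O13. Now the differences. C4 is bonded to C2, itself a carbonyl carbon with O8, and C2 leads on through a chain of nitrogens and a carbon to a benzene ring with an ether chain that ends in an amide. C10 is bonded instead to an indole, on the carbon beside the ring nitrogen, and that indole carries an amino link to a pyrimidine with a pyridine attached. The benzene ring on N1 has a methoxy group, through O7, on the carbon beside C3, plus a methyl group; the benzene ring on N9 has an amino group on the carbon beside C11, plus a chlorine. Both geometries and energies stem from a neural network potential, OrbMol v2.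

Take compound P first, and watch the atoms on N1 as the turn runs. C3 and H1 of compound P trade places: C3 is on the side of O5 before the turn, H1 after the turn. The dihedral angle O5-C4-N1-H1 of compound P goes from about 180° before the turn to 64° in the transition state and to about 0° after the turn. The dihedral angle O5-C4-N1-C3 of compound P reads -65° in the transition structure, against about 0° before the turn and about -165° after the turn. At the saddle point both groups on N1 of compound P lean toward O5, one on each face of the carbonyl plane. Now read the bonds around the moving part. Before the turn C4-N1 of compound P is 1.34 Å, at the transition state 1.43 Å, after the turn 1.35 Å. The sum of the three bond angles at N1 of compound P reads about 340° at the transition state, against 360° before the turn and 358° after the turn. At the saddle point C4-O5 of compound P comes to 1.20 Å; it is 1.22 Å before the turn and 1.22 Å after the turn. C4-C2 of compound P stays at 1.54 Å throughout. Next follow H1, first toward the ring oxygen and then toward the carbonyl oxygen on C2. The distance H1···O7 of compound P is 2.2 Å before the turn, 3.7 Å in the transition structure and 3.4 Å after the turn. At the saddle point the distance H1···O8 of compound P comes to 3.4 Å; it is 2.2 Å before the turn and 3.8 Å after the turn. The group joined through C3-N1 of compound P turns as well. Energies are gas-phase electronic energy, counted from the first minimum. The whole turn climbs to a saddle point 24.1 kcal/mol above the start for compound P. A single starting conformer stands behind each barrier. The step of compound P ends 7.8 kcal/mol above its start, which leaves a barrier of 16.3 kcal/mol for the way back of compound P. OrbMol v2 was trained to match ωB97M-V with def2-TZVPD.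

Now go through the same reading on the indole amide. H9 and C11 of compound Q trade places: H9 is on the side of O13 before the turn, C11 after the turn. C10-N9 of compound Q is 1.37 Å before the turn, 1.44 Å at the transition state and 1.37 Å after the turn. The group joined through C11-N9 of compound Q turns as well. The calculation yields a barrier of 15.8 kcal/mol for compound Q, and the end of compound Q lies 2.6 kcal/mol above the start. A single transition state was found per molecule, and others may exist. Now set the energies side by side. The barrier of compound P is 8.3 kcal/mol higher than that of compound Q. Keep the drawings in view as you read that figure: C2 with O8 stands at C4, the indole stands at C10, and the rings on the nitrogens carry different groups. These are different molecules, so a gap in barrier need not come from the axis alone.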